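The forecaster thought of one clean motion on first seeing this bridged ring system. The reaction as drawn runs `COC(=O)[C:2]1=[C:3](C(OC)OC)[C@@H:7]2O[C@H:9]1[CH:8]=[CH:6]2>>COC(=O)[c:2]1[c:3](C(OC)OC)[cH:7]o[cH:9]1.[CH:6]#[CH:8]`. As drawn, from left to right, this step is a retro-Diels-Alder loss of an alkyne from a 7-oxanorbornadiene to a furan.

Start with what the drawing itself tells a chemist. C7 and C9 are the two bridgeheads, and a single oxygen links them. C7 is joined to C3 and C6, while C9 is joined to C2 and C8. C2 and C3 share one ring double bond, with the methyl ester on C2 and the dimethyl acetal on C3. C6 and C8 share the other double bond and carry only hydrogen. Two bonds break, C7-C6 and C9-C8, and the pair C6 and C8 leaves as acetylene. C7-C3 and C2-C9 gain double-bond character, and C3-C2 drops to a single bond. C8-C6 becomes the triple bond of the departing alkyne. What stays behind is a furan with the ester and the acetal on neighbouring carbons. A furan is a five-membered ring.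

The forecaster reasoned that the two breaking bonds would be roughly equivalent and the leaving unit symmetric. It expected comparable lengths for both bonds at the transition state, a little stretched past the point where a bond still counts as a bond. It reasoned that the ester on C2 would withdraw electron density and slightly weaken the neighbouring C9-C8. That bond was therefore expected to be the marginally longer of the two. The forecaster thought that forming the furan ring would help the step along. It also reasoned that the bare alkyne would have nothing to stabilise it. It expected a barrier in the range of bridged alkenes that come apart only on heating. The forecaster concluded that the transition state should be central, with the breaking bonds stretched part of the way and the ring carbons partway to their final shape.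

Now to the calculation, and to the two bonds any chemist would look at in this drawing. The optimised reactant has C7-C6 at 1.55 Å at the reactant end of the path and C9-C8 at 1.55 Å. Along the path the pair opens up, with C7-C6 at 2.19 Å at the transition state. The forecast of 2.22 Å for C7-C6 was 0.03 Å too long, which counts as a hit. Its partner comes in with C9-C8 at 2.10 Å. The forecast of 2.26 Å for C9-C8 was 0.16 Å too long. C9-C8 at the transition state, 2.10 Å, is shorter than C7-C6, 2.19 Å. The forecast that C9-C8 would be the longer bond does not hold.

Distances are only one way to follow a bond. For the rest of the story, by bond order is meant the Wiberg bond order in the IAO basis, by charge the IAO charge, at B3LYP-D3(BJ)/def2-SVP. The two breaking bonds stand as C7-C6 with a bond order of 0.36 at the transition state and C9-C8 with a bond order of 0.42. In the ring that stays, the computed structure has C7-C3 with a bond order of 1.31, C2-C9 with a bond order of 1.25 and C3-C2 with a bond order of 1.44. The departing pair shows C8-C6 with a bond order of 2.49.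

How far along the road is all this? C7-C6 has covered 62% of the way to its product bond order, and C9-C8 has covered 57% of the way to its product bond order. The two breaking bonds have made 60% of their change in bond order on average. The calculation gives a synchronicity of 0.96 at the transition state, and the path has a single stage. As for the look of that point on the path, the blind forecast that the transition state would be central holds: the transition state is central.

The carbons that leave deserve a glance as well. C8 carries -0.15 e on C8 at the reactant end of the path and -0.21 e on C8 at the transition state. C6 carries -0.15 e on C6 at the reactant end of the path and -0.21 e on C6 at the transition state.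

That leaves the question every synthetic chemist asks of a step: what does it cost, and how high is the climb? From here on, energies are given in enthalpy at ωB97M-V/def2-TZVP//B3LYP-D3(BJ)/def2-SVP in the gas phase, unless something else is named, and a barrier is counted from the reactant at its lowest located minimum. For the step as a whole the calculation has a reaction energy in enthalpy between the separate, relaxed molecules of the two sides at ωB97M-V/def2-TZVP//B3LYP-D3(BJ)/def2-SVP in the gas phase that comes to 14.9 kcal/mol.

Does a surrounding medium move the climb? Going from the gas phase to a conductor-like polarizable continuum model of toluene at B3LYP-D3(BJ)/def2-SVP, in electronic energy, moves the barrier, counted from the reactant at its lowest located minimum, by 0.1 kcal/mol, which counts as about the same. Going from the gas phase to the SMD (solvation model based on density) continuum model of toluene at B3LYP-D3(BJ)/def2-SVP, in electronic energy, raises the barrier, counted from the reactant at its lowest located minimum, by 1.4 kcal/mol. Going from the gas phase to a conductor-like polarizable continuum model of acetonitrile at B3LYP-D3(BJ)/def2-SVP, in electronic energy, moves the barrier, counted from the reactant at its lowest located minimum, by 0.1 kcal/mol, which counts as about the same. Going from the gas phase to the SMD (solvation model based on density) continuum model of acetonitrile at B3LYP-D3(BJ)/def2-SVP, in electronic energy, raises the barrier, counted from the reactant at its lowest located minimum, by 1.2 kcal/mol.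

Now the height itself, across the methods tried. In the calculation, on the geometries optimised at B3LYP-D3(BJ)/def2-SVP, the saddle point's and those of the minima on both sides, the barrier in enthalpy above the reactant at its lowest located minimum in the gas phase comes to 35.5 kcal/mol at B3LYP-D3(BJ)/def2-SVP, 37.3 kcal/mol at B3LYP/6-31G(d), 33.8 kcal/mol at B3LYP-D3(BJ)/def2-TZVP, 41.1 kcal/mol at ωB97X-D/6-311+G(d,p) and 39.7 kcal/mol at ωB97M-V/def2-TZVP. The blind forecast of 32.0 kcal/mol for the barrier in enthalpy above the reactant at its lowest located minimum at ωB97M-V/def2-TZVP//B3LYP-D3(BJ)/def2-SVP in the gas phase was 7.7 kcal/mol too low.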